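`O=C(C(F)(F)F)[C:9](/[CH:8]=[CH:1]\[CH:4]=[CH2:6])=[CH2:5]>>O=C(C(F)(F)F)[C:9]1=[CH:8][CH:1]=[CH:4][CH2:6][CH2:5]1`

`OC[C:9](/[CH:8]=[CH:1]\[CH:4]=[CH2:6])=[CH2:5]>>OC[C:9]1=[CH:8][CH:1]=[CH:4][CH2:6][CH2:5]1`

The two reactions drawn here belong to one class: read from left to right, each is a 6 pi electrocyclic ring closure.

Same in both, the trifluoroacetyl member and the hydroxymethyl member: the reactant is an open chain of six carbons with three conjugated double bonds, a substituted hexatriene, its middle double bond drawn cis. Reading along the chain, C5 is double-bonded to C9, C9 singly bonded to C8, C8 double-bonded to C1, C1 singly bonded to C4, and C4 double-bonded to C6. C5 and C6 are the two methylene ends. The ring closure joins them: C6-C5 forms, the one new bond in each reaction. Nothing breaks as drawn; the double bonds shift. C9-C5 drops to a single bond, C1-C8 drops to a single bond and C4-C6 drops to a single bond. C8-C9 rises to a double bond and C4-C1 rises to a double bond. One thing differs: the group on C9. In the trifluoroacetyl member, C9 carries a ketone carbonyl whose carbon also bears a trifluoromethyl group; in the hydroxymethyl member, C9 carries a methylene bearing a hydroxyl. C9 forms no new bond itself, and it is bonded directly to C5, one end of the new bond. Each product is a cyclohexadiene, a ring of six carbons with two conjugated double bonds.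

A gap is called only where it is larger than 1.0 kcal/mol; the energies at both levels rest on the geometries optimised at B3LYP-D3(BJ)/def2-SVP; the numbers compared are electronic energies in the gas phase; both members' barriers are counted from the reactant at its lowest located minimum.

At M06-2X/def2-TZVP one finds a barrier of 23.1 kcal/mol for the trifluoroacetyl member and of 28.0 kcal/mol for the hydroxymethyl member; the gap is 4.9 kcal/mol, and the lower barrier is the trifluoroacetyl member's.

The trifluoroacetyl member comes to a barrier of 23.6 kcal/mol at ωB97M-V/def2-TZVP, the hydroxymethyl member to one of 27.8 kcal/mol; the trifluoroacetyl member's is the lower by 4.2 kcal/mol.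

Between M06-2X/def2-TZVP and ωB97M-V/def2-TZVP the two barriers move by +0.5 kcal/mol (the trifluoroacetyl member) and -0.2 kcal/mol (the hydroxymethyl member); the gap, the hydroxymethyl member's barrier less the trifluoroacetyl member's, goes from +4.9 kcal/mol to +4.2 kcal/mol: a move of 0.7 kcal/mol.

Across 108 counted pairs of 88 reactions in this class, by size, the median move is 0.2 kcal/mol for a barrier and 0.3 kcal/mol for a gap, and eight gaps of ten move by 0.4 kcal/mol or less; the order that is called at M06-2X/def2-TZVP, in 64 pairs, stands at ωB97M-V/def2-TZVP in 50, is turned round in none and is too close to call in 14; this pair is one of those counted.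

Where a further pair of the class comes in, the gap at ωB97M-V/def2-TZVP is estimated as the gap at M06-2X/def2-TZVP, plus or minus 0.4 kcal/mol in eight cases of ten; against a gap's 0.3 kcal/mol, a barrier's own median move is 0.2 kcal/mol: no more; what is counted is how the change of level carries through a pair, not the error of either level.

Worked on this pair: a move of 0.7 kcal/mol, beyond the 0.4 kcal/mol that eight of ten keep; the pair's order holds: the trifluoroacetyl member has the lower barrier at M06-2X/def2-TZVP and at ωB97M-V/def2-TZVP.

How often such an estimate holds was counted on some computed cases of the class; for further cases it may hold less often.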